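The drawing `C[c:11]1[n:1][cH:8][cH:5][n:3][n:6]1.CS(=O)(=O)[C:7](C)=[CH2:2]>>CS(=O)(=O)[C@@:7]1(C)[C@H:5]2[CH:8]=[N:1][C@:11](C)([N:6]=[N:3]2)[CH2:2]1` puts these groups on the reacting carbons: a methyl group on C11 and a hydrogen on C5 of the ring, a methyl group and a methylsulfonyl group on C7 of the alkene, and two hydrogens on C2. As drawn, from left to right, this step is a Diels-Alder reaction of an azine with an alkene. The azine `C[c:11]1[n:1][cH:8][cH:5][n:3][n:6]1` is a six-membered ring of three nitrogens and three carbons, in the order C11, N1, C8, C5, N3, N6, and C8 carries a hydrogen. The alkene `[CH2:2]=[C:7](C)S(C)(=O)=O` is a sulfone, and C7 and C2 are the two ends of its carbon-carbon double bond. The product `C[C@@:11]12[CH2:2][C@@:7](C)(S(C)(=O)=O)[C@@H:5]([CH:8]=[N:1]1)[N:3]=[N:6]2` is one molecule built from both reactants. Its new bonds are C11-C2 and C5-C7, and no bond breaks. C2-C7 drops to a single bond. Within the six atoms of the azine ring, C11-N6 drops to a single bond, C11-N1 drops to a single bond, N3-C5 drops to a single bond and C8-C5 drops to a single bond, while N6-N3 rises to a double bond and N1-C8 rises to a double bond. C11 and C5 are the two bridgeheads of the product, joined by three bridges of two atoms each: N1 and C8, N6 and N3, C2 and C7. Both levels are run on one set of geometries, from B3LYP-D3(BJ)/def2-SVP; each reaction energy is taken between the separate, relaxed molecules of the two sides; the comparison is of electronic energies in the gas phase. From B3LYP-D3(BJ)/def2-SVP to B3LYP-D3(BJ)/def2-TZVP this step's reaction energy goes from -16.1 kcal/mol to -7.8 kcal/mol: a shift of +8.3 kcal/mol. For this class (586 counted steps), the shift has its median at +6.0 kcal/mol; +5.1 kcal/mol to +7.5 kcal/mol holds eight of ten; among those counted, this step lies over that span. Given a further step of the class, its reaction energy at B3LYP-D3(BJ)/def2-SVP plus 6.0 kcal/mol stands for the one at B3LYP-D3(BJ)/def2-TZVP, usually to within 1.5 kcal/mol, as far as that span reaches from the median; such a margin covers the move from one level to the other and says nothing of the error left at the second. Applied to this step, the rule turns -16.1 kcal/mol into -10.1 kcal/mol (plus 6.0 kcal/mol), against -7.8 kcal/mol at B3LYP-D3(BJ)/def2-TZVP; the difference, 2.3 kcal/mol, is outside the margin.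

How often such an estimate holds was counted on some computed cases of the class; for further cases it may hold less often.

For steps of this kind the more reliable ωB97M-V/def2-TZVP puts the reaction energy about 10 kcal/mol lower than B3LYP-D3(BJ)/def2-TZVP does, which would make it about -18 kcal/mol for this step.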